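Which new bond has come further at the transition state, the one to boron or the one to hydrogen? I start from the drawing: `Brc1ccc([C:6]#[CH:1])cc1.C[BH:2]C>>C[B:2](C)[C:6](c1ccc(Br)cc1)=[CH2:1]`. The step drawn here, read from left to right, is a hydroboration of an alkyne by a free monomeric borane, boron and hydrogen adding to one side over four centres. Partner A is `[CH:1]#[C:6]c1ccc(Br)cc1`, which bears C1 and C6, and partner B is `C[BH:2]C`, which bears B2 and H2.

I read the atoms one at a time. C1 is the terminal alkyne carbon. C6 is the inner alkyne carbon, and it holds the ring with the bromine. B2 holds two methyl groups and H2. Two bonds form: C6-B2 and C1-H2. One breaks: B2-H2. The triple bond C6-C1 is a double bond in the product. So boron goes to the ring-bearing carbon, and its hydrogen goes to the terminal carbon.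

I need the geometry now. How long are these three bonds at the saddle point? The optimised structure has C6-B2 at 1.80 Å and C1-H2 at 1.73 Å and B2-H2 at 1.26 Å at the transition state. For comparison, the starting borane has B2-H2 measuring 1.22 Å at the reactant end of the path.

How far has each bond come? I fix my terms for that. The bond orders are of Wiberg's kind, in the IAO basis and the charges are IAO charges, at B3LYP-D3(BJ)/def2-SVP. In the calculation, C6-B2 stands at 49% of its change in bond order at the transition state, C1-H2 stands at 17% of its change in bond order and B2-H2 stands at 27% of its change in bond order. Now I can answer my opening question. C6-B2 is further along than C1-H2 at the transition state, because the bond order of C1-H2 at the transition state, 0.16, is smaller than that of C6-B2, 0.51.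

Where on the path does this point lie? The transition state is early, and on average the three forming and breaking bonds stand at 31% of their change in bond order at the transition state. Along the path the bonds change in one stage.

What moves in the saddle-point vibration? The structure has a single imaginary frequency of 403i cm-1, and of the stretching of the three forming and breaking bonds in the imaginary mode, C1-H2 makes up 83%.

Which partner gives electrons? I look at the charge flow. Partner A has given up 0.18 e of charge at the transition state, and partner B has taken up 0.18 e of charge at the transition state. On boron itself I find a charge of 0.21 e on B2 at the reactant end of the path and then a charge of 0.05 e on B2 at the transition state.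

Now I turn to the energy. Unless the sentence names something else, read every energy as free energy (harmonic, 1 M) at ωB97M-V/def2-TZVP on geometries from B3LYP-D3(BJ)/def2-SVP in the gas phase and every barrier as measured from the separated molecules. The climb comes out as a barrier of 14.9 kcal/mol at ωB97M-V/def2-TZVP//B3LYP-D3(BJ)/def2-SVP in the gas phase, in free energy (harmonic, 1 M), above the separated molecules.

What does it cost to bend each partner into shape? The electronic distortion energy of partner A at B3LYP-D3(BJ)/def2-SVP in the gas phase, 6.8 kcal/mol, is smaller than that of partner B, 18.7 kcal/mol. I want the whole balance as well. The 6.8 kcal/mol of electronic energy to distort partner A, the 18.7 kcal/mol of electronic energy to distort partner B and the electronic interaction energy of -23.2 kcal/mol between them add up to the barrier of 2.3 kcal/mol in electronic energy above the separated molecules at B3LYP-D3(BJ)/def2-SVP in the gas phase.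

Where does the step end? In the calculation it ends with a -34.8 kcal/mol reaction energy at ωB97M-V/def2-TZVP//B3LYP-D3(BJ)/def2-SVP in the gas phase, in free energy (harmonic, 1 M), between the separate, relaxed molecules of the two sides.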